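`CC[C:3]([CH:7]=[CH2:1])=[CH2:2].NC(=O)[CH:8]=[CH2:5]`

You asked: when the group on C3 of the diene changes, how high is the barrier in each member, and what changes along with it?

Start with what is drawn. Take the ethyl member, `CC[C:3]([CH:7]=[CH2:1])=[CH2:2].NC(=O)[CH:8]=[CH2:5]>>CC[C:3]1=[CH:7][CH2:1][CH2:5][C@H:8](C(N)=O)[CH2:2]1`. The diene `[CH2:1]=[CH:7][C:3](=[CH2:2])CC` carries its ethyl group on C3. C3 is bonded to C2 and to C7, and C7 is bonded to C1. C2 and C1 are the two diene carbons that take a new bond. The alkene `[CH2:5]=[CH:8]C(N)=O` has its amide group on C8, and its other carbon, C5, is a bare methylene end. Two bonds form, C1-C5 and C2-C8. In the same step C7-C3 rises to a double bond, while C1-C7, C3-C2 and C5-C8 each drop to a single bond. In every member the reacting atoms form a ring of six atoms.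

Only the group on C3 differs, and it stands right next to C2. The members fall into three groups by the atom attached to C3. The ethyl member attaches through carbon. The acetoxy diene `[CH2:1]=[CH:7][C:3](=[CH2:2])OC(C)=O` and the methoxy diene `[CH2:1]=[CH:7][C:3](=[CH2:2])OC` attach through oxygen. The dienes `[CH2:1]=[CH:7][C:3](=[CH2:2])Br`, `[CH2:1]=[CH:7][C:3](=[CH2:2])Cl` and `[CH2:1]=[CH:7][C:3](=[CH2:2])F` carry bromine, chlorine and fluorine on C3.

What might one foresee from these drawings? The forecaster reasoned that density pushed into the diene would lower the barrier and that density pulled out would raise it. The forecaster judged the methoxy group the strongest donor through its oxygen lone pair and expected the lowest barrier there. The forecaster reasoned that the ester carbonyl would drain part of the lone pair in the acetoxy group, which would put that member next. The ethyl group should stand behind these two as a mild donor with no lone pair. The halogens were expected to come after ethyl, since the forecaster argued that they would combine lone-pair donation with inductive withdrawal. Bromine should withdraw least and stand just behind ethyl, chlorine should come next, and fluorine should withdraw most and carry the highest barrier.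

Now the energies. Unless something else is named, an energy here is an electronic energy at ωB97M-V/def2-TZVP on geometries from B3LYP-D3(BJ)/def2-SVP in the gas phase, and a barrier is counted from the separated molecules. The members are compared by their endo transition states, and the exo ones are left out. The blind forecast that the barriers would rise in the order the methoxy member, the acetoxy member, the ethyl member, the bromo member, the chloro member and the fluoro member does not hold: in rising order of the barrier in electronic energy above the separated molecules at ωB97M-V/def2-TZVP//B3LYP-D3(BJ)/def2-SVP in the gas phase: the acetoxy member, 15.6 kcal/mol; the ethyl member, 17.1 kcal/mol, and the bromo member, 17.8 kcal/mol, and the chloro member, 18.1 kcal/mol, about the same; the fluoro member, 19.2 kcal/mol, and the methoxy member, 19.4 kcal/mol, about the same. The six members span a range of 3.8 kcal/mol between the lowest and the highest value of the barrier in electronic energy above the separated molecules at ωB97M-V/def2-TZVP//B3LYP-D3(BJ)/def2-SVP in the gas phase in the series. Alongside it stands a range of 4.3 kcal/mol between the lowest and the highest value of the barrier in electronic energy above the separated molecules at B3LYP-D3(BJ)/def2-SVP in the gas phase in the series.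

Next, the transition states. The charges are IAO charges and the bond orders are of Wiberg's kind, in the IAO basis, at B3LYP-D3(BJ)/def2-SVP. The transition state is early in all six members. Two members give a closer view. C1-C5 has made 44% of its change in bond order at the transition state of the acetoxy member, and C2-C8 has made 29% of its change in bond order. C1-C5 has made 42% of its change in bond order at the transition state of the ethyl member, and C2-C8 has made 29% of its change in bond order. The optimised structures have C1-C5 measuring 2.10 Å at the transition state of the acetoxy member, C1-C5 measuring 2.12 Å at the transition state of the ethyl member and C1-C5 measuring 2.15 Å at the transition state of the methoxy member.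

Last, compare the two sides of each reaction. The calculation gives a reaction energy of -47.6 kcal/mol in electronic energy between the separate, relaxed molecules of the two sides at ωB97M-V/def2-TZVP//B3LYP-D3(BJ)/def2-SVP in the gas phase for the ethyl member. Beside it stands a reaction energy of -53.7 kcal/mol in electronic energy between the separate, relaxed molecules of the two sides at ωB97M-V/def2-TZVP//B3LYP-D3(BJ)/def2-SVP in the gas phase for the acetoxy member. The bromo diene brings a reaction energy of -48.4 kcal/mol in electronic energy between the separate, relaxed molecules of the two sides at ωB97M-V/def2-TZVP//B3LYP-D3(BJ)/def2-SVP in the gas phase for the bromo member. Next comes a reaction energy of -48.1 kcal/mol in electronic energy between the separate, relaxed molecules of the two sides at ωB97M-V/def2-TZVP//B3LYP-D3(BJ)/def2-SVP in the gas phase for the chloro member. Then there is a reaction energy of -47.2 kcal/mol in electronic energy between the separate, relaxed molecules of the two sides at ωB97M-V/def2-TZVP//B3LYP-D3(BJ)/def2-SVP in the gas phase for the fluoro member. There remains a reaction energy of -47.0 kcal/mol in electronic energy between the separate, relaxed molecules of the two sides at ωB97M-V/def2-TZVP//B3LYP-D3(BJ)/def2-SVP in the gas phase for the methoxy member. Does the reaction energy go along with the barrier here? Among the six members, in every pair that differs in both, the lower barrier in electronic energy above the separated molecules at ωB97M-V/def2-TZVP//B3LYP-D3(BJ)/def2-SVP in the gas phase goes with the lower reaction energy between the separate, relaxed molecules of the two sides; in three further pairs the barrier differs though the reaction energy does not.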